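In `C=C/C(=C\C=C/C)OC(C)(C)C`, where can a hydrogen of the methyl group go, and how high is the barrier on each way there?

Begin with the labelled drawing, `CC(C)(C)O/[C:4]([CH:10]=[CH2:1])=[CH:5]/[CH:7]=[CH:3]\[CH3:9]`. C4 carries a tert-butoxy group through its oxygen, and beside that a vinyl group made of C10 and C1. C4 is also double-bonded to C5; C5 is single-bonded to C7, C7 is double-bonded to C3, and C3 holds the methyl carbon C9, with H9 among its hydrogens. Read along the chain from C1 to C9, three carbon-carbon double bonds alternate with single bonds.

H9 can travel to two carbons. One branch of the fork is `CC(C)(C)O/[C:4]([CH:10]=[CH2:1])=[CH:5]/[CH:7]=[CH:3]\[CH3:9]>>CC(C)(C)O[C:4](=[CH:10]/[CH3:1])/[CH:5]=[CH:7]\[CH:3]=[CH2:9]`, the one-seven hydrogen shift to EZ-alkenes: H9-C9 breaks and H9-C1 forms at the tip of the vinyl group. C9-C3, C7-C5 and C4-C10 each rise to a double bond, and C3-C7, C5-C4 and C10-C1 each drop to a single bond. The other branch is `C=C/[C:4](OC(C)(C)C)=[CH:5]\[CH:7]=[CH:3]/[CH3:9]>>C=C[C@H:4](OC(C)(C)C)/[CH:5]=[CH:7]\[CH:3]=[CH2:9]`, the one-five hydrogen shift to Z-alkene: H9-C9 breaks here too, and H9-C4 forms at the carbon that holds the oxygen. C9-C3 and C7-C5 each rise to a double bond, C3-C7 and C5-C4 each drop to a single bond, and the vinyl group stays as drawn. The two paths part at the carbon that receives H9.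

For the bond changes and charges to come, the charges are IAO charges and the bond orders are of Wiberg's kind, in the IAO basis, at B3LYP-D3(BJ)/def2-SVP. How far have the two bonds to H9 come at the saddle point of each path? What height does each barrier reach from the common reactant? Which path does the calculation favour?

Start with the hydrogen on its way to C1: H9-C9 and H9-C1 are about equally far along at the transition state of the one-seven hydrogen shift to EZ-alkenes path. Next, the place of the transition state on each route: the transition state is central in both paths.

Now the heights. Here the level is ωB97M-V/def2-TZVP//B3LYP-D3(BJ)/def2-SVP in the gas phase, energies are told in electronic energy and a barrier is measured from the reactant at its lowest located minimum, save where something else is named. In the calculation, from the one-seven hydrogen shift to EZ-alkenes path to the one-five hydrogen shift to Z-alkene path the barrier in electronic energy above the reactant at its lowest located minimum at ωB97M-V/def2-TZVP//B3LYP-D3(BJ)/def2-SVP in the gas phase goes up by 14.1 kcal/mol, from 28.4 kcal/mol to 42.5 kcal/mol. With those two barriers in hand, the one-seven hydrogen shift to EZ-alkenes path is favoured over the one-five hydrogen shift to Z-alkene path, of the paths computed.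

What sets the two transition states apart? The two paths are about the same in the mean share of their change in bond order that the two forming and breaking bonds have made, the charge on C9 and the synchronicity, all at the transition state. Turn then to the moving hydrogen itself: the charge on H9 at the transition state of the one-five hydrogen shift to Z-alkene path, 0.12 e, is more negative than that at the transition state of the one-seven hydrogen shift to EZ-alkenes path, 0.15 e. At the receiving carbons the calculation has a charge of -0.33 e on C1 at the transition state of the one-seven hydrogen shift to EZ-alkenes path, beside a charge of 0.13 e on C4 at the transition state of the one-five hydrogen shift to Z-alkene path.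

A look at the products comes next: the reaction energy in electronic energy between the reactant and the product, each at its lowest located minimum at ωB97M-V/def2-TZVP//B3LYP-D3(BJ)/def2-SVP in the gas phase on the one-five hydrogen shift to Z-alkene path, 8.1 kcal/mol, is higher than that on the one-seven hydrogen shift to EZ-alkenes path, 1.0 kcal/mol. One comparison of the two barriers remains: the barrier in electronic energy above the reactant at its lowest located minimum at B3LYP-D3(BJ)/def2-SVP in the gas phase on the one-five hydrogen shift to Z-alkene path, 41.3 kcal/mol, is higher than that on the one-seven hydrogen shift to EZ-alkenes path, 22.9 kcal/mol.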